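`CC(C)(C)[C:9]1=[CH:7][CH2:1][CH2:5]1>>CC(C)(C)[C:9]([CH:7]=[CH2:1])=[CH2:5]`

`CO[C:9]1=[CH:7][CH2:1][CH2:5]1>>CO[C:9]([CH:7]=[CH2:1])=[CH2:5]`

Each of the two reactions drawn here, read from left to right, is an electrocyclic ring opening of a cyclobutene.

Swap one group and you go from one drawing to the other: the tert-butyl member has a tert-butyl group on C9, and the methoxy member has a methoxy group there, bound through its oxygen. Each starting molecule is a ring of four carbons with one double bond in it. Going round the ring, C9 is double-bonded to C7, C7 is joined to the methylene C1, C1 to the methylene C5, and C5 back to C9. In both reactions C1-C5 breaks, and no new bond forms between atoms that were apart. C7-C9 drops to a single bond, and C1-C7 and C9-C5 each rise to a double bond. The changed group sits on C9, next to C5, an end of the breaking bond. Each product is an open-chain diene: C9 holds the group, is double-bonded to the methylene end C5, and is singly bonded to C7, which is double-bonded to the methylene end C1.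

A barrier means, for both members, the height above the reactant at its lowest located minimum; no lower barrier is named where the two lie within 1.0 kcal/mol; the geometries come from B3LYP-D3(BJ)/def2-SVP for both levels; electronic energy and the gas phase apply to every barrier here.

The barriers at B3LYP-D3(BJ)/def2-SVP are 36.9 kcal/mol for the tert-butyl member and 38.4 kcal/mol for the methoxy member; the gap is 1.5 kcal/mol, and the lower barrier is the tert-butyl member's.

At B3LYP-D3(BJ)/def2-TZVP the barrier is 34.7 kcal/mol for the tert-butyl member and 36.3 kcal/mol for the methoxy member; between the two lies a gap of 1.6 kcal/mol, the tert-butyl member being the lower.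

The change from B3LYP-D3(BJ)/def2-SVP to B3LYP-D3(BJ)/def2-TZVP moves the tert-butyl member's barrier by -2.2 kcal/mol and the methoxy member's by -2.1 kcal/mol; the methoxy member's barrier less the tert-butyl member's makes a gap of +1.5 kcal/mol before the change and of +1.6 kcal/mol after, a move of 0.1 kcal/mol.

For the 177 pairs counted in this class, which 120 reactions make up, a barrier's move has a median size of 2.2 kcal/mol, a gap's move one of 0.1 kcal/mol, and eight of ten gaps move by no more than 0.4 kcal/mol; counted over the 110 pairs whose gap is called at B3LYP-D3(BJ)/def2-SVP: the same order at B3LYP-D3(BJ)/def2-TZVP in 98, the other order in none, too close to call in 12; this pair is one of those counted.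

For a further pair of this class, the gap at B3LYP-D3(BJ)/def2-TZVP is estimated as the gap at B3LYP-D3(BJ)/def2-SVP, plus or minus 0.4 kcal/mol in eight cases of ten; the barriers themselves move at least twice as far: 2.2 kcal/mol in the median against 0.1 kcal/mol; what is counted is what the change of level does to a pair's gap, not the error of either level.

The gap of this pair moves by 0.1 kcal/mol, which lies within the 0.4 kcal/mol that covers eight cases of ten; the tert-butyl member has the lower barrier at B3LYP-D3(BJ)/def2-SVP and at B3LYP-D3(BJ)/def2-TZVP alike: the order holds.

How often such an estimate holds was counted on some computed cases of the class; for further cases it may hold less often.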